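We look at the bonds to make and break in `C[C:9]#[N+:2][CH-:8]/[C:5](C)=[C:1](/C1OCCO1)[CH3:6]>>C/[CH:9]=[N:2]/[CH:8]=[C:5](/C)[C:1](C1OCCO1)=[CH2:6]`: H6-C9 forms and H6-C6 breaks. Let us read the drawing slowly. On the left, C6 is a methyl carbon on C1, C1 is doubly bonded to C5, and C5 carries C8, the carbon with the formal negative charge beside the positive N2. C9 is the nitrile carbon bonded to N2. On the right, the former H6 stands on C9. C6-C1 rises to a double bond and C1-C5 drops to a single bond, and C5-C8 rises to a double bond and N2-C9 drops from a triple to a double bond in the same step. The ring with its two oxygens stays as drawn on both sides.

As drawn, from left to right, this step is a [1,6] shift of hydrogen from a methyl group, cis to the dipole on the far carbon of the vinyl group, to the nitrile carbon of a C-vinyl nitrile ylide, giving a 2-azatriene.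

We have one saddle point on the board, and several ways of quoting it. How high is it? Which kind of energy do we mean when we say "the barrier"? From where do we start the count?

We settle the convention now: unless something else is named, barriers are counted from the reactant at its lowest located minimum and given in electronic energy, in the gas phase, at ωB97M-V/def2-TZVP//B3LYP-D3(BJ)/def2-SVP. For this hydrogen shift the calculation finds a barrier of 14.8 kcal/mol in electronic energy above the reactant at its lowest located minimum at ωB97M-V/def2-TZVP//B3LYP-D3(BJ)/def2-SVP in the gas phase.

Now we walk through the kinds of energy. With the zero-point term included, we write a barrier of 12.8 kcal/mol in electronic energy with zero-point energy above the reactant at its lowest located minimum at ωB97M-V/def2-TZVP//B3LYP-D3(BJ)/def2-SVP in the gas phase. As a shift, the barrier, counted from the reactant at its lowest located minimum, falls by 2.0 kcal/mol when electronic energy with zero-point energy takes the place of electronic energy at B3LYP-D3(BJ)/def2-SVP in the gas phase.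

Enthalpy comes next, and for it we write a barrier of 11.7 kcal/mol in enthalpy above the reactant at its lowest located minimum at ωB97M-V/def2-TZVP//B3LYP-D3(BJ)/def2-SVP in the gas phase. Seen the same way, the barrier, counted from the reactant at its lowest located minimum, falls by 3.1 kcal/mol when enthalpy takes the place of electronic energy at B3LYP-D3(BJ)/def2-SVP in the gas phase.

The free energy of activation is the difference in Gibbs free energy between the saddle point and the reactant, the quantity that enters the rate constant of transition state theory. Here we have a barrier of 15.1 kcal/mol in free energy (harmonic, 1 atm) above the reactant at its lowest located minimum at ωB97M-V/def2-TZVP//B3LYP-D3(BJ)/def2-SVP in the gas phase. As a shift once again, the barrier, counted from the reactant at its lowest located minimum, moves by 0.3 kcal/mol when free energy (harmonic, 1 atm) takes the place of electronic energy at B3LYP-D3(BJ)/def2-SVP in the gas phase: the two values count as about the same.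

Let us turn to the treatment of the low modes, which brings us to a barrier of 14.2 kcal/mol in free energy (low modes after Grimme, 1 atm) above the reactant at its lowest located minimum at ωB97M-V/def2-TZVP//B3LYP-D3(BJ)/def2-SVP in the gas phase. Written as a shift, the barrier, counted from the reactant at its lowest located minimum, moves by 0.6 kcal/mol when free energy (low modes after Grimme, 1 atm) takes the place of electronic energy at B3LYP-D3(BJ)/def2-SVP in the gas phase: the two values count as about the same.

The standard state is the remaining choice. For the harmonic treatment we note a barrier of 15.1 kcal/mol in free energy (harmonic, 1 M) above the reactant at its lowest located minimum at ωB97M-V/def2-TZVP//B3LYP-D3(BJ)/def2-SVP in the gas phase. With the Grimme treatment of the low modes we note a barrier of 14.2 kcal/mol in free energy (low modes after Grimme, 1 M) above the reactant at its lowest located minimum at ωB97M-V/def2-TZVP//B3LYP-D3(BJ)/def2-SVP in the gas phase.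

Now the starting point of the count. The minimum at the reactant end of the path is a starting point of its own, and from it the calculation reports a barrier of 13.4 kcal/mol in electronic energy above the minimum at the reactant end of the path at ωB97M-V/def2-TZVP//B3LYP-D3(BJ)/def2-SVP in the gas phase.

Finally, we look at where the step leads. The step shows a reaction energy that comes to -20.3 kcal/mol in electronic energy between the minima at the two ends of the path at B3LYP-D3(BJ)/def2-SVP in the gas phase. It also shows a reaction energy that comes to -25.5 kcal/mol in electronic energy between the minima at the two ends of the path at ωB97M-V/def2-TZVP//B3LYP-D3(BJ)/def2-SVP in the gas phase.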